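The chloro member: `CC(C)(C)[N+:1](=[CH2:6])[O-:7].Cl[C:9]#[CH:4]>>CC(C)(C)[N:1]1[CH2:6][C:9](Cl)=[CH:4][O:7]1`

The methyl member: `CC(C)(C)[N+:1](=[CH2:6])[O-:7].C[C:9]#[CH:4]>>CC(C)(C)[N:1]1[CH2:6][C:9](C)=[CH:4][O:7]1`

The pair shown is made of two reactions of a single class: from left to right as drawn, a 1,3-dipolar cycloaddition of a nitrone to an alkyne each time.

One change between the two: the group on C9, chlorine in the chloro member, a methyl group in the methyl member. Left-hand side, both members: two separate molecules, a nitrone and a terminal alkyne. The nitrone has a tert-butyl group on N1, a positive formal charge on N1, a negative one on O7, and its methylene carbon C6 double-bonded to N1. The alkyne has C9 triple-bonded to C4, and C4 bears a hydrogen. Right-hand side, both members: one neutral molecule, with a five-membered ring running N1, C6, C9, C4, O7 and back to N1. Two bonds are new there: C6-C9 and O7-C4. C6-N1 drops to a single bond. C9-C4 drops to a double bond. Both formal charges are gone. Now the position of the group: it stands directly on C9, on both sides of both members. C9 is itself one of the atoms whose bonds change, an alkyne carbon on the left-hand side and a ring atom on the right-hand side.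

The four reaction energies are electronic energies, computed for the gas phase; both reaction energies are defined alike: the difference between the separate, relaxed molecules of the two sides, with the left-hand side subtracted; the same structures, those optimised at B3LYP-D3(BJ)/def2-SVP, are used at both levels; lower means further towards the negative; at 1.0 kcal/mol or less apart, two reaction energies are too close to call.

The chloro member's reaction energy at B3LYP-D3(BJ)/def2-SVP amounts to -53.5 kcal/mol, the methyl member's to -47.1 kcal/mol; the chloro member's reaction energy is the lower of the two, by 6.4 kcal/mol.

The chloro member has a reaction energy of -54.1 kcal/mol at ωB97M-V/def2-TZVP, the methyl member one of -47.1 kcal/mol: the chloro member is lower in reaction energy by 7.0 kcal/mol.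

Run the methyl member's reaction forwards and the chloro member's backwards, on paper: the energy of that exchange is the methyl member's reaction energy less the chloro member's.

The shifts from B3LYP-D3(BJ)/def2-SVP to ωB97M-V/def2-TZVP are -0.6 kcal/mol (the chloro member) and 0.0 kcal/mol (the methyl member); the difference between the two changes by 0.6 kcal/mol, from +6.4 kcal/mol to +7.0 kcal/mol.

For this class the count runs over 293 pairs, which draw on 297 reactions: signs aside, the median is 0.9 kcal/mol for a reaction energy's shift and 0.7 kcal/mol for a difference's change, and 1.9 kcal/mol bounds the change in eight pairs out of ten; 188 pairs can be ranked at B3LYP-D3(BJ)/def2-SVP, and at ωB97M-V/def2-TZVP the ranking is unchanged in 174, reversed in none and lost, as too close, in 14; this pair was itself counted.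

For one more pair from the class, take the difference as it stands at B3LYP-D3(BJ)/def2-SVP and use that value at ωB97M-V/def2-TZVP: eight pairs out of ten stay within 1.9 kcal/mol; the lower member stays the lower in 174 of 188 pairs that can be ranked; one reaction energy alone shifts by 0.9 kcal/mol in the median, more than the 0.7 kcal/mol of a difference but short of double; whether either level is right in itself, these counts do not say.

The rule, applied to this pair, misses by 0.6 kcal/mol, within the 1.9 kcal/mol allowed; the ranking is the same both times: the chloro member lies lower at B3LYP-D3(BJ)/def2-SVP and at ωB97M-V/def2-TZVP.

How often such an estimate holds was counted on some computed cases of the class; for further cases it may hold less often.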